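Start with what you can read off the drawing: on one carbon sit a methyl group, a carbonyl oxygen and an amino group, and each end of a carbon-nitrogen double bond bears one amino group: `C[C:1](=O)[NH2:7].N/[N:9]=[CH:3]\N>>C[C:1](=O)[N:9](N)[CH:3](N)[NH2:7]`. The class of this step gathers steps that start from two molecules, drawn from a public data set and recomputed at one level, in each of which, as here, two carbon-nitrogen bonds form, a carbon-nitrogen bond breaks and a carbon-nitrogen double bond becomes a single bond. In the steps of one class the same bonds change and the same ones share an atom; the members have at most 10 non-hydrogen atoms.

What are you looking at? The molecule on the left is acetamide, with C1 as its carbonyl carbon and N7 as its amide nitrogen. The other molecule is an open chain of three nitrogens and one carbon, in which the double bond joins C3 to N9 and C3 also bears a hydrogen.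

Which atoms react? Four of them do, two from each molecule: C1 and N7 from acetamide, C3 and N9 from its partner. Which bonds change? N7-C3 forms and C1-N9 forms, and these two new bonds link the molecules. C1-N7 breaks, and C3-N9 drops to a single bond. At the saddle point, C1, N7, C3 and N9 form a ring of four atoms.

And what is new in the product? N9 now bears the acetyl group, its amino group and C3, while C3 bears a hydrogen and two amino groups, one of them N7.

Both barriers count from the separated molecules, at B3LYP-D3(BJ)/def2-SVP in the gas phase, with geometries and harmonic frequencies of that level; in this class two molecules meet at the saddle point. At absolute zero the vibrations still hold energy, the zero-point energy; its change up to the saddle point corrects the electronic barrier. This step has an electronic barrier of 35.1 kcal/mol; with zero-point energy it stands at 36.7 kcal/mol: a correction of +1.6 kcal/mol. Counted over 102 of the class's steps, the correction has a median of +1.2 kcal/mol; the middle four fifths reach from +0.1 kcal/mol to +1.9 kcal/mol; the step told here lies inside that range. With 1.2 kcal/mol added, the electronic barrier met the barrier with zero-point energy within 1.1 kcal/mol in at least four of five counted steps; the same serves for a further step of the class. For this step the sum is 36.3 kcal/mol, the computed barrier 36.7 kcal/mol: a gap of 0.4 kcal/mol, inside the margin.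

How often such an estimate holds was counted on some computed cases of the class; for further cases it may hold less often.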